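`FC(F)(F)[C:10](/[CH:6]=[CH:11]\[CH:9]=[CH:2]/[CH3:8])=[CH:1]\F`

Note to self, read the drawing first. C8 is a methyl carbon at one end of the chain and carries H8. C1 at the other end carries a fluorine, and its neighbour C10 carries the trifluoromethyl group. The whole step as drawn: `FC(F)(F)[C:10](/[CH:6]=[CH:11]\[CH:9]=[CH:2]/[CH3:8])=[CH:1]\F>>FC(F)(F)/[C:10](=[CH:6]/[CH:11]=[CH:9]\[CH:2]=[CH2:8])[CH2:1]F`.

H8-C8 breaks and H8-C1 forms. The chain that links the two ends runs C8, C2, C9, C11, C6, C10, C1. In the drawing, C10-C1, C11-C6 and C2-C9 each drop to a single bond, while C8-C2, C9-C11 and C6-C10 each rise to a double bond. The fluorine stays on C1 and the trifluoromethyl group stays on C10. C1 ends up saturated, and C8 ends up as a methylene end.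

The step drawn here, read from left to right, is a [1,7]-sigmatropic hydrogen shift.

From these structures, what would one expect? The forecaster reasoned that the forming and breaking bonds belonged to one cyclic array of electrons, and it expected a single concerted stage through one transition state. The forecaster reasoned that a fluorine on a saturated carbon would be a gain, and that a terminal vinyl group would be a cost. The forecaster concluded that the overall energy change would be small, and it expected the transition state near the middle of the path. H8 should then sit roughly midway between C8 and C1. The forecaster pictured a relaxed loop of atoms, and it expected a fairly easy migration. The forecaster expected the breaking of H8-C8 to run slightly ahead of the forming of H8-C1.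

Conventions for everything below: energies are given in electronic energy at B3LYP-D3(BJ)/def2-SVP in the gas phase, unless something else is named, and a barrier is counted from the minimum at the reactant end of the path. Also, bond orders are Wiberg bond orders in the IAO basis.

The atoms to watch are H8, C8 and C1. At 4% of the stretch of the path in which the bonds change the electronic energy at B3LYP-D3(BJ)/def2-SVP in the gas phase is 6.0 kcal/mol above the minimum at the reactant end of the path, with H8-C1 at 1.91 Å (bond order 0.05), H8-C8 at 1.11 Å (0.88).

Where does the transition state lie? The transition state lies at 40% of the stretch of the path in which the bonds change. The blind forecast that the transition state would be central holds: judged by how far the bond changes have come at the transition state, 51% on average (under 40% early, over 60% late), the transition state is central; the per cent of the stretch says where it lies on the way, which is another measure.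

How high is the climb? The calculation gives a 26.1 kcal/mol barrier in electronic energy above the minimum at the reactant end of the path at ωB97M-V/def2-TZVP//B3LYP-D3(BJ)/def2-SVP in the gas phase. Beside it stands an 18.5 kcal/mol barrier in electronic energy above the minimum at the reactant end of the path at B3LYP-D3(BJ)/def2-SVP in the gas phase. The blind forecast of 24.0 kcal/mol for the barrier in electronic energy above the minimum at the reactant end of the path at B3LYP-D3(BJ)/def2-SVP in the gas phase lies 5.5 kcal/mol over the calculated value.

Do H8-C8 and H8-C1 change together or one after the other? At the transition state, H8-C8 and H8-C1 are about equally far along. The blind forecast that H8-C8 would change before H8-C1 along the path stays open: the calculation does not settle it.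

And the shape of the whole path? The forecast that the path would run in one stage holds: the path has a single stage.

Next, H8-C1 and H8-C8 once more, further along the stretch. At 51% of the stretch of the path in which the bonds change the electronic energy at B3LYP-D3(BJ)/def2-SVP in the gas phase is 15.2 kcal/mol above the minimum at the reactant end of the path, with H8-C1 at 1.17 Å (bond order 0.70), H8-C8 at 1.57 Å (0.21).

The point at 51% of that stretch is not the path's end: its energy stands 12.4 kcal/mol above the minimum at the product end of the path. This step comes with a reaction energy of 2.8 kcal/mol in electronic energy between the minima at the two ends of the path at B3LYP-D3(BJ)/def2-SVP in the gas phase. A path's ends need not be the lowest conformers: between the lowest located minima of the two sides, ωB97M-V/def2-TZVP gives an electronic reaction energy of -4.9 kcal/mol, so the reaction as a whole is downhill.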